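`O=[C:2]1[CH:1]=[C:7](c2ccccc2)[C@H:5]1c1ccncc1`

How high is the barrier of this step, how far does that figure depend on the kind of calculation, and what should I allow for on a next step of its kind?

Begin with the groups around the reacting atoms as drawn. The reactant has a four-membered ring made of four carbons, in the order C2, C1, C7, C5. C2 carries the carbonyl oxygen. C1 carries one hydrogen. C7 carries a phenyl group. C5 carries one hydrogen and a pyridyl group, joined through the ring carbon opposite the pyridine nitrogen, and C5 is the stereocentre of the molecule. Inside the ring, C1-C7 is the carbon-carbon double bond, and C2-C5 is the single bond joining the carbonyl carbon to the carbon that bears the pyridyl group.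

The reaction as drawn is `O=[C:2]1[CH:1]=[C:7](c2ccccc2)[C@H:5]1c1ccncc1>>O=[C:2]=[CH:1]/[C:7](c1ccccc1)=[CH:5]\c1ccncc1`.

As drawn, from left to right, this step is an electrocyclic ring opening of a cyclobutenone to a vinylketene.

One bond breaks, C2-C5, and no bond forms. The other three changes are changes of order. C2-C1 rises to a double bond, C7-C5 rises to a double bond, and C1-C7 drops to a single bond. The product is an open chain. In it, C2 bears the oxygen and C1, each through a double bond, and the new double bond C7-C5 joins the carbon with the phenyl group to the carbon with the pyridyl group. C5 is no stereocentre in the product. The bonds of the phenyl and pyridine rings stay as drawn on both sides, and the carbon-oxygen double bond stays as drawn too.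

Electronic energies in the gas phase, barriers from the minimum at the reactant end of the path; both levels on geometries from B3LYP-D3(BJ)/def2-SVP. Between B3LYP-D3(BJ)/def2-SVP and ωB97M-V/def2-TZVP this step's barrier moves by +3.8 kcal/mol: from 23.7 kcal/mol to 27.5 kcal/mol. For that change the class's median is +4.1 kcal/mol over 91 steps computed alike; eight of ten lie between +2.9 kcal/mol and +5.2 kcal/mol; this step lies inside that span. The barrier at B3LYP-D3(BJ)/def2-SVP with the class's median added came within 1.2 kcal/mol of the barrier at ωB97M-V/def2-TZVP in eight of ten or more of these steps: allow for as much on a next step of the class. For this step the sum is 27.8 kcal/mol and the barrier at ωB97M-V/def2-TZVP 27.5 kcal/mol: 0.3 kcal/mol apart, within the allowance.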